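`CC(C)[C:8]#[C:9][CH2:4][O:6][S@:3](C)=O`

Right, start with what you can read straight off the drawing. C8 is one end of the triple bond and carries an isopropyl group; C9, the other end, carries the methylene carbon C4. C4 is bonded to O6, and O6 to the sulfur S3, which bears a methyl group and a second oxygen joined by a double bond. Your reactant is `CC(C)[C:8]#[C:9][CH2:4][O:6][S@:3](C)=O`. Now look across the arrow at the whole step: `CC(C)[C:8]#[C:9][CH2:4][O:6][S@:3](C)=O>>CC(C)[C:8](=[C:9]=[CH2:4])[S@@:3](C)(=O)=[O:6]`.

As drawn, from left to right, this step is a [2,3] rearrangement of a propargyl sulfinate to an allenyl sulfone.

What has to change? Compare the two sides atom by atom. C8-S3 forms, a new bond between the carbon with the isopropyl group and the sulfur. C4-O6 breaks, and the methylene carbon loses its oxygen. On the right, C9-C4 rises to a double bond, O6-S3 rises to a double bond, and C8-C9, a triple bond on the left, is drawn as a double bond. C9 now stands between two double bonds, and S3 carries two doubly bonded oxygens, the methyl group and C8. The isopropyl group stays on C8 and the methyl group stays on S3. O6 stays bonded to S3 on both sides, and the link from this sulfur group to the carbon chain moves from C4 to C8. Follow the chain from S3 through O6, C4 and C9 to C8 and you have every atom whose bonds are redrawn.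

Two conventions before you walk along the path. Unless something else is named, an energy here is an electronic energy at B3LYP-D3(BJ)/def2-SVP in the gas phase, and a barrier is counted from the minimum at the reactant end of the path. The charges are IAO charges and the bond orders are of Wiberg's kind, in the IAO basis.

Keep your eye on C8-S3 and C4-O6 from here on. At 25% of the stretch of the path in which the bonds change the electronic energy at B3LYP-D3(BJ)/def2-SVP in the gas phase is 28.9 kcal/mol above the minimum at the reactant end of the path, with C8-S3 at 2.43 Å (bond order 0.17), C4-O6 at 1.72 Å (0.68).

Where does the transition state lie? The transition state is reached at 40% of the stretch of the path in which the bonds change. How high does it stand? The climb comes out as a barrier of 32.8 kcal/mol above the minimum at the reactant end of the path, in electronic energy at B3LYP-D3(BJ)/def2-SVP in the gas phase. Beside it stands a barrier of 33.3 kcal/mol above the minimum at the reactant end of the path, in electronic energy at ωB97M-V/def2-TZVP//B3LYP-D3(BJ)/def2-SVP in the gas phase. And how do the changing bonds stand at that saddle point? At the transition state the two forming and breaking bonds stand, on average, at 48% of their change in bond order; under 40% counts as early and over 60% as late, so it is central; the per cent of the stretch measures something else, the place on the way. The path has a single stage.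

Now turn once more to C8-S3 and C4-O6, on the other side of the transition state. At 76% of the stretch of the path in which the bonds change the electronic energy at B3LYP-D3(BJ)/def2-SVP in the gas phase is 21.3 kcal/mol above the minimum at the reactant end of the path, with C8-S3 at 2.05 Å (bond order 0.57), C4-O6 at 2.40 Å (0.08). At 76% of that stretch the path is not yet at its end: the energy there lies 21.5 kcal/mol above the minimum at the product end of the path. For the whole step the calculation finds a -0.2 kcal/mol reaction energy between the minima at the two ends of the path, in electronic energy at B3LYP-D3(BJ)/def2-SVP in the gas phase. A basis as small as def2-SVP describes oxidised sulfur poorly. B3LYP-D3(BJ)/def2-SVP puts this step's reaction energy too high: on the same geometries ωB97M-V/def2-TZVP gives -10.9 kcal/mol.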